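The question: follow the step `C[Si:5](C)(C)[CH2:9][C:2](C1OCCO1)=[O:6]>>C[Si:5](C)(C)[O:6][C:2](C1OCCO1)=[CH2:9]` from the reactant end to the product end and name the height of its barrier and the place of its transition state.

Answer. Si5-O6 forms and Si5-C9 breaks. These are the two bonds that have to be made and broken, and both end at the silicon atom Si5, which carries three methyl groups on both sides of the arrow. On the left, Si5 is bonded to the methylene carbon C9, C9 is bonded to the carbonyl carbon C2, and C2 is bonded to O6 by a double bond. On the right, Si5 is bonded to O6, O6 is bonded to C2, and C2 is bonded to C9, now a methylene end, by a double bond. C9-C2 rises to a double bond and C2-O6 drops to a single bond. Si5 moves from one end of the chain C9, C2, O6 to the other end. C2 also carries a ring through one of the ring carbons. That five-membered ring, with its two oxygen atoms, is drawn alike on both sides.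

As drawn, from left to right, this step is a 1,3-shift of a silyl group from carbon to oxygen.

Two things are wanted at each point on the way: the energy and the state of the two bonds at Si5. For the path, energies are given in electronic energy at B3LYP-D3(BJ)/def2-SVP in the gas phase, unless something else is named, and a barrier is counted from the minimum at the reactant end of the path. Here bond orders are Wiberg bond orders in the IAO basis.

The atoms to watch are O6 and C9, the two partners of Si5. For these three atoms, at 3% of the stretch of the path in which the bonds change the electronic energy at B3LYP-D3(BJ)/def2-SVP in the gas phase is 17.5 kcal/mol above the minimum at the reactant end of the path, with Si5-O6 at 2.46 Å (bond order 0.08), Si5-C9 at 1.96 Å (0.76).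

Where does the transition state lie? The transition state lies at 50% of the stretch of the path in which the bonds change.

How far have the bond changes come there? Judged by how far the bond changes have come at the transition state, 52% on average (under 40% early, over 60% late), the transition state is central; the per cent of the stretch says where it lies on the way, which is another measure.

How high does the path stand at the saddle point? The calculation finds a barrier in electronic energy above the minimum at the reactant end of the path at B3LYP-D3(BJ)/def2-SVP in the gas phase that comes to 36.9 kcal/mol. Beside it stands a barrier in electronic energy above the minimum at the reactant end of the path at ωB97M-V/def2-TZVP//B3LYP-D3(BJ)/def2-SVP in the gas phase that comes to 33.2 kcal/mol.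

The path has a single stage.

Si5, O6 and C9 now come back into view. At these atoms, at 97% of the stretch of the path in which the bonds change the electronic energy at B3LYP-D3(BJ)/def2-SVP in the gas phase is 14.9 kcal/mol above the minimum at the reactant end of the path, with Si5-O6 at 1.77 Å (bond order 0.68), Si5-C9 at 2.77 Å (0.03).

At 97% of that stretch the path is not yet at its end: the energy there lies 23.6 kcal/mol above the minimum at the product end of the path. The calculation gives a reaction energy in electronic energy between the minima at the two ends of the path at B3LYP-D3(BJ)/def2-SVP in the gas phase that comes to -8.7 kcal/mol.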